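Let's start with the reaction as drawn for the phenyl member: `c1ccc(C[S:2][O:3][CH2:9][C:1]#[CH:7])cc1>>c1ccc(C[S@:2]([CH:7]=[C:1]=[CH2:9])=[O:3])cc1`. What sits on the reacting atoms? S2 carries a benzyl group and is bonded to O3. O3 is bonded to the methylene carbon C9, C9 to the alkyne carbon C1, and C1 to the terminal carbon C7, which bears a hydrogen. Now read across the arrow. C7-S2 is a new bond, C9-O3 breaks, O3-S2 rises to a double bond, and the three carbons end up as an allene on sulfur. At the transition state, the reacting atoms S2, O3, C9, C1 and C7 form a ring of five atoms.

Here is the partner, the 3-(trifluoromethyl)phenyl member: `[CH:7]#[C:1][CH2:9][O:3][S:2]Cc1cccc(C(F)(F)F)c1`. What has changed? There is one new group, a trifluoromethyl group on the aromatic ring. Where is it? It sits on no atom that gains or loses a bond, and on no neighbour of one: the ring and the benzylic methylene lie between it and S2. Does a group out there reach the barrier at all? Does it reach the bonds that change?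

Before any energy, the convention: what follows is electronic energy at ωB97M-V/def2-TZVP on geometries from B3LYP-D3(BJ)/def2-SVP in the gas phase wherever nothing else is named, with each barrier counted from the reactant at its lowest located minimum. What happens to the barrier? In the calculation, going from the 3-(trifluoromethyl)phenyl member to the phenyl member lowers the barrier in electronic energy above the reactant at its lowest located minimum at ωB97M-V/def2-TZVP//B3LYP-D3(BJ)/def2-SVP in the gas phase by 1.1 kcal/mol, from 24.2 kcal/mol to 23.1 kcal/mol.

Now look at each transition state. The aromatic ring hangs on S2 through one methylene, and S2 is the atom that gains the new bond. The bond to ask about now is C7-S2. How long is it? C7-S2 at the transition state of the 3-(trifluoromethyl)phenyl member, 2.36 Å, is longer than that bond at the transition state of the phenyl member, 2.29 Å. Then comes the breaking bond, on the far side of O3: C9-O3 at the transition state of the 3-(trifluoromethyl)phenyl member, 1.86 Å, is longer than that bond at the transition state of the phenyl member, 1.82 Å.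

How far has each bond come? Here, bond orders are Wiberg bond orders in the IAO basis, at B3LYP-D3(BJ)/def2-SVP. For one member, C7-S2 and C9-O3 are about equally far along at the transition state of the phenyl member. For the other, at the transition state of the 3-(trifluoromethyl)phenyl member, C9-O3 and C7-S2 are about equally far along. Where on the path do the saddle points lie? The transition state is central in both members, and the two members are about the same in the mean share of their change in bond order that the two forming and breaking bonds have made and the synchronicity, all at the transition state.

Where does the step end? As computed, the reaction energy in electronic energy between the separate, relaxed molecules of the two sides at ωB97M-V/def2-TZVP//B3LYP-D3(BJ)/def2-SVP in the gas phase for the 3-(trifluoromethyl)phenyl member, -4.9 kcal/mol, and that for the phenyl member, -4.5 kcal/mol, are about the same. Take the two barriers once again: the barrier in electronic energy above the reactant at its lowest located minimum at B3LYP-D3(BJ)/def2-SVP in the gas phase for the 3-(trifluoromethyl)phenyl member, 22.0 kcal/mol, and that for the phenyl member, 21.4 kcal/mol, are about the same.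

And the bond lengths at the transition state, do they go along with the barrier?

In this pair the lower barrier in electronic energy above the reactant at its lowest located minimum at ωB97M-V/def2-TZVP//B3LYP-D3(BJ)/def2-SVP in the gas phase goes with the shorter C7-S2 distance at the transition state.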